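What does it take for these two molecules to react, `CCC(=O)C(C)(C)[C:2]#[CH:1].C[S:8][OH:4]>>CCC(=O)C(C)(C)[C:2](=[CH2:1])[S@:8](C)=[O:4]`, and how high is the barrier?

Two bonds have to be made, C1-H4 and C2-S8, and one has to be broken, O4-H4. As drawn, from left to right, this step is a syn addition of a sulfenic acid to an alkyne over five centres, giving the vinyl sulfoxide. The alkyne is terminal: C1 carries one hydrogen, and C2 carries a quaternary carbon with two methyl groups. That quaternary carbon is bonded in turn to the carbonyl carbon of a ketone, whose other side is an ethyl group. In the sulfenic acid, S8 carries a methyl group and O4, and O4 carries H4. In the product, the triple bond C1-C2 of the alkyne is a double bond. C1 is a methylene end that bears the former H4 beside its original hydrogen, and C2 bears S8 beside the quaternary carbon. S8 is drawn as a stereocentre, with the methyl group, C2 and a double bond to O4, and O4 carries no hydrogen.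

Harmonic frequencies, geometries and energies all come from B3LYP-D3(BJ)/def2-SVP, gas phase; both barriers are heights above the separated molecules; throughout this class two molecules meet at the saddle point. At absolute zero the vibrations still hold energy, the zero-point energy; its change up to the saddle point corrects the electronic barrier. This step's barrier is 4.8 kcal/mol in electronic energy and 3.5 kcal/mol with zero-point energy: a correction of -1.3 kcal/mol. The median of the corrections over 338 counted steps of this class is -1.3 kcal/mol; between -1.6 kcal/mol and -0.7 kcal/mol lie four of five; the step told here lies inside that range. On a further step of the class take 1.3 kcal/mol off the electronic barrier and keep a margin of 0.6 kcal/mol: that held in at least four of five counted steps. On this step the rule predicts 3.5 kcal/mol, the calculation finds 3.5 kcal/mol, 0.0 kcal/mol away, inside the margin.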